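The groups next to the reacting atoms can be read straight from the drawing: `Fc1ccc([C:5]2=[CH:2][CH:6]=[CH:3][C@H:8]2[SiH3:7])cc1>>Fc1ccc([C:5]2=[CH:8][C@H:3]([SiH3:7])[CH:6]=[CH:2]2)cc1`. On the left side there is a five-membered carbon ring with one saturated carbon, C8, which carries the silyl group and a hydrogen. One ring neighbour of C8 is C5, which bears the fluorophenyl group. The other neighbour is C3, which bears only a hydrogen. On the right side the silyl group sits on C3, and the fluorophenyl group is still on C5.

As drawn, from left to right, this step is a [1,5]-sigmatropic shift of a silyl group around a cyclopentadiene ring.

Going through the drawing bond by bond, Si7-C8 breaks and a new bond forms, Si7-C3. C8-C5 rises to a double bond, and so does C6-C2. C3-C6 drops to a single bond, and so does C2-C5.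

As someone who has to decide whether to trust a figure, I have two questions. How high is the barrier for this shift? And how much does that figure change when the level of theory is changed?

The saddle point and the minima on both sides were optimised at B3LYP-D3(BJ)/def2-SVP. Every other level here is a single-point energy on those same structures. Unless something else is named, an energy here is an electronic energy at B3LYP-D3(BJ)/def2-SVP in the gas phase, and a barrier is counted from the reactant at its lowest located minimum. For the structures as optimised, the calculation arrives at a barrier of 14.7 kcal/mol in electronic energy above the reactant at its lowest located minimum at B3LYP-D3(BJ)/def2-SVP in the gas phase. Take the dispersion term away and the next single point comes to a barrier of 14.3 kcal/mol in electronic energy above the reactant at its lowest located minimum at B3LYP/def2-SVP//B3LYP-D3(BJ)/def2-SVP in the gas phase. A swap of basis set brings a barrier of 14.2 kcal/mol in electronic energy above the reactant at its lowest located minimum at B3LYP/6-31G(d)//B3LYP-D3(BJ)/def2-SVP in the gas phase. The last level swaps both functional and basis set, and there the saddle point lies at a barrier of 11.3 kcal/mol in electronic energy above the reactant at its lowest located minimum at PBE0-D3(BJ)/def2-TZVP//B3LYP-D3(BJ)/def2-SVP in the gas phase.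

Now the two ends of the shift, the starting ring and the ring with the silyl group on C3. The calculation starts with a reaction energy of 1.6 kcal/mol in electronic energy between the separate, relaxed molecules of the two sides at B3LYP-D3(BJ)/def2-SVP in the gas phase. The next single point has a reaction energy of 0.2 kcal/mol in electronic energy between the separate, relaxed molecules of the two sides at B3LYP/def2-SVP//B3LYP-D3(BJ)/def2-SVP in the gas phase. The swap of basis set brings a reaction energy of 0.0 kcal/mol in electronic energy between the separate, relaxed molecules of the two sides at B3LYP/6-31G(d)//B3LYP-D3(BJ)/def2-SVP in the gas phase. The last level has a reaction energy of 1.1 kcal/mol in electronic energy between the separate, relaxed molecules of the two sides at PBE0-D3(BJ)/def2-TZVP//B3LYP-D3(BJ)/def2-SVP in the gas phase.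

That leaves the barrier differences, taken in the same order. What does the dispersion term do? At B3LYP-D3(BJ)/def2-SVP, in electronic energy, the D3(BJ) dispersion term moves the barrier, counted from the reactant at its lowest located minimum, by 0.4 kcal/mol, which counts as about the same. And the swap of basis set? Here, set against B3LYP-D3(BJ)/def2-SVP, B3LYP/6-31G(d)//B3LYP-D3(BJ)/def2-SVP moves the barrier, counted from the reactant at its lowest located minimum, by 0.5 kcal/mol, which counts as about the same, both in electronic energy in the gas phase (this shift includes the effect of dropping the dispersion correction). And the level that differs in both functional and basis set? Set against B3LYP-D3(BJ)/def2-SVP, PBE0-D3(BJ)/def2-TZVP//B3LYP-D3(BJ)/def2-SVP lowers the barrier, counted from the reactant at its lowest located minimum, by 3.4 kcal/mol, both in electronic energy in the gas phase.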